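Which bonds have to be made and broken in `C1COC(C[C:2]#[CH:1])O1.C1CO[BH:4]O1>>C1COC(C/[CH:2]=[CH:1]/[B:4]2OCCO2)O1`?

The step drawn here, read from left to right, is a hydroboration of an alkyne by a free monomeric borane, boron and hydrogen adding to one side over four centres.

Two bonds form and one breaks: C1-B4 forms, C2-H4 forms, and B4-H4 breaks. C1-C2 is a triple bond on the left of the arrow and a double bond on the right.

What does the alkyne carry at its two reacting carbons? C1 is the end of the chain and bears one hydrogen. C2 bears no hydrogen, and its other neighbour is a methylene carbon. That methylene carbon is joined to a five-membered ring of three carbons and two oxygens, a cyclic acetal, at the ring carbon that lies between the two oxygens.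

What surrounds the boron? B4 stands in a five-membered ring of its own, made up of boron, two oxygens and two methylene carbons. It has three bonds, two to the ring oxygens and one to H4.

What is new in the product? C1 now bears B4 beside its hydrogen, and C2 bears the former H4 beside the methylene carbon. As drawn, B4 and H4 stand on one side of C1-C2, with the methylene carbon trans to B4.

Harmonic frequencies, geometries and energies all come from B3LYP-D3(BJ)/def2-SVP; ideal gases, 1 atm each, 298.15 K; both barriers are heights above the separated molecules; throughout this class two molecules meet at the saddle point. To the electronic barrier are added the changes in zero-point energy and thermal enthalpy and the entropy term, which is minus the temperature times the change in entropy. This step's barrier: 32.5 kcal/mol in electronic energy, 43.7 kcal/mol in free energy; the correction is +11.2 kcal/mol. Taken alone the entropy term amounts to +11.8 kcal/mol; joining two freely moving molecules into one unit at the saddle point trades translation and rotation for vibration. Counted over 126 of the class's steps, the correction has a median of +12.8 kcal/mol; the middle four fifths reach from +11.2 kcal/mol to +14.2 kcal/mol; the step told here lies at the lower end of that range. An estimate for a further step of the class: its electronic barrier and 12.8 kcal/mol on top, give or take 1.6 kcal/mol; at least four counted steps in five bear that out. Here: 45.3 kcal/mol by the sum, 43.7 kcal/mol by the calculation: 1.6 kcal/mol apart, inside the margin.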